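On seeing `c1([c:1](nc(CC)n1-c1ccc(Cl)cc1)[Cl:6])-c1c(cccc1F)F.c1ccc[n-:9]1>>c1(-c2n(-c3ccc(cc3)Cl)c(n[c:1]2-[n:9]2cccc2)CC)c(cccc1F)F.[Cl-:6]`, the forecaster reasoned that a five-membered, electron-rich imidazole ring would be a poor partner for this attack. The step is an attack of an anion on a halogen-bearing aromatic carbon. C1 carries Cl6 in the substrate, and N9 carries the negative charge of the pyrrolide. C1-N9 forms and C1-Cl6 breaks.

The forecaster argued that the adjacent pyridine-like ring nitrogen could take up negative charge and help somewhat. The difluorophenyl and chlorophenyl groups were expected to add only modest inductive withdrawal. The forecaster concluded that so little stabilisation would leave no deep, long-lived addition intermediate. The forecaster pictured a single concerted transition state, with bond formation and chloride loss occurring together. Pyrrolide was thought to be a delocalised, fairly weak nucleophile that would not readily give up its charge. The forecaster inferred a rather late transition state. There C1-N9 should be largely formed and C1-Cl6 clearly stretched.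

For the energy, the forecaster reasoned that the anion and the large, polarisable substrate should attract each other strongly. That attraction was thought to offset much of the distortion cost. The electronic energy of the transition state should then lie only modestly above the separated species. The forecaster added that combining two species into one at standard pressure would cost further free energy. These two terms together should give the barrier from the separated molecules.

The source of both geometries and energies is a neural network potential, OrbMol v2. Throughout, the measure is gas-phase free energy (298 K and 1 atm, low modes treated after Grimme), from the separate molecules. The step as drawn carries a -31.5 kcal/mol reaction energy between the separate, relaxed molecules of the two sides. Its saddle point gives a barrier of 22.2 kcal/mol. The blind forecast of 22.0 kcal/mol for the barrier lies 0.2 kcal/mol under the calculated value. The path began from a single starting conformer.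

Turning to the geometry, GFN2-xTB supplied the Wiberg bond orders and the charges. The new bond appears with C1-N9 of length 1.40 Å at the path's end. The saddle point shows C1-N9 measuring 1.95 Å at the transition state and C1-N9 with a bond order of 0.43. The forecast of 1.80 Å for C1-N9 is 0.15 Å shorter than the calculated value.

The substrate has C1-Cl6 of length 1.72 Å in the path's first minimum. The optimised saddle point shows a C1-Cl6 distance of 1.76 Å at the saddle point and C1-Cl6 with a bond order of 0.94. The guess of 2.10 Å for C1-Cl6 is 0.34 Å longer than the calculated value. The potential stands in for ωB97M-V with def2-TZVPD. One shift fitted to DFT on similar steps lowered the energy of the saddle point by three tenths of a kcal/mol.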